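`[H]/N=C(/C)[C:4]([OH:3])([CH:5]=[O:7])[CH3:9]`

Start from the drawing: C4 bears the hydroxyl oxygen O3, the methyl carbon C9, the aldehyde carbon C5 and the carbon of an imine group, whose nitrogen carries a hydrogen and whose carbon carries a second methyl group: `[H]/N=C(/C)[C:4]([OH:3])([CH:5]=[O:7])[CH3:9]>>[H]/N=C(/C)[C:4](=[O:3])[CH:5]([OH:7])[CH3:9]`. Sorted by what happens to the bonds, this step stands with steps that start from one molecule, from two public data sets, recomputed alike, in which likewise a carbon-carbon bond forms, a hydrogen-oxygen bond forms, a carbon-carbon bond breaks, a hydrogen-oxygen bond breaks, a carbon-oxygen single bond becomes a double bond and a carbon-oxygen double bond becomes a single bond. The class takes in which changing bonds share an atom and leaves out all else in a structure; in size the members go up to 10 non-hydrogen atoms. Note for later: the reactant is a hydroxy aldehyde, and the product is an isomer of it. C5 carries one hydrogen and the double-bonded oxygen O7, and it stands directly on C4. H3 sits on O3, and C9 is a methyl carbon with three hydrogens. O3 and O7 stand on neighbouring carbons. C9-C4 breaks and C5-C9 forms, which carries the methyl group from C4 across to C5. In the same step O3-H3 breaks and O7-H3 forms, which hands H3 from O3 to O7. C4-O3 rises to a double bond and C5-O7 drops to a single bond. At the saddle point the reacting atoms form a ring of six atoms. New in the product: a ketone at C4, and at C5 a secondary alcohol carbon bearing O7-H3, C9 and its hydrogen. Barriers from the minimum at the reactant end of the path, in electronic energy, in the gas phase, on geometries optimised at B3LYP-D3(BJ)/def2-SVP. +0.4 kcal/mol: by so much this step's barrier moves from B3LYP/def2-SVP, 44.7 kcal/mol, to B3LYP-D3(BJ)/def2-SVP, 45.1 kcal/mol. In its class, 178 steps computed alike, the same change comes to -0.9 kcal/mol in the median and to between -1.9 kcal/mol and 0.0 kcal/mol in eight of ten: this step lies over the upper end of that span. The class moves by -0.9 kcal/mol in the median, by less than its allowance; on a single step the median may help or not; what carries over to a next step computed alike is the barrier at B3LYP/def2-SVP plus the class's median, with an allowance of 1.0 kcal/mol, as an estimate of the barrier at B3LYP-D3(BJ)/def2-SVP: it held in eight of ten or more of these steps. Taken as it is, this step's barrier at B3LYP/def2-SVP misses the one at B3LYP-D3(BJ)/def2-SVP by 0.4 kcal/mol; adding the median gives 43.8 kcal/mol and leaves 1.3 kcal/mol: outside the allowance; for this one step adding the median widens the miss. This step belongs to the 178 steps counted.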